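`O=[C:8]=[CH:9]c1cccs1.Fc1cc(F)cc([CH:7]=[O:4])c1`

What barrier does the step between a thienyl ketene and a difluorinated benzaldehyde have, and where does this step stand within its class?

A thiophene ring and a difluorophenyl ring stand on the reacting carbons C9 and C7 in `O=[C:8]=[CH:9]c1cccs1.Fc1cc(F)cc([CH:7]=[O:4])c1>>O=[C:8]1[C@H:9](c2cccs2)[C@H:7](c2cc(F)cc(F)c2)[O:4]1`. The step drawn here, read from left to right, is a [2+2] cycloaddition of a ketene with a carbonyl compound to a beta-lactone.

The ketene `O=[C:8]=[CH:9]c1cccs1` is a chain of three atoms: an oxygen, C8 and C9. C8 carries a double bond to that oxygen and a double bond to C9, and it bears no hydrogen. C9 bears one hydrogen and the thiophene ring, joined through the ring carbon next to sulfur. The aldehyde `[O:4]=[CH:7]c1cc(F)cc(F)c1` has C7 double-bonded to O4. C7 bears one hydrogen and the benzene ring, and the two fluorine atoms of that ring stand meta to C7 and meta to each other.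

Two bonds form. C9-C7 joins the substituted ketene carbon to the aldehyde carbon, and C8-O4 joins the central ketene carbon to the aldehyde oxygen. C9-C8 drops to a single bond, and C7-O4 drops to a single bond. The oxygen on C8 stays double-bonded to C8.

The product `O=[C:8]1[O:4][C@@H:7](c2cc(F)cc(F)c2)[C@H:9]1c1cccs1` has a new four-membered ring of three carbons and one oxygen. C8 now bears O4 alongside its carbonyl oxygen, and O4 bridges C8 and C7. C9 now bears C7 beside its hydrogen and the thiophene ring, while C7 keeps its hydrogen and the benzene ring. C9 and C7 are drawn as stereocentres.

Barriers from the separated molecules, in electronic energy, in the gas phase, on geometries optimised at B3LYP-D3(BJ)/def2-SVP. At M06-2X/def2-TZVP this step's barrier is 21.0 kcal/mol, at ωB97M-V/def2-TZVP 21.6 kcal/mol: a move by +0.6 kcal/mol. Among the 357 steps of its class computed alike the median move is -0.9 kcal/mol; between -1.3 kcal/mol and 0.0 kcal/mol lie eight of ten: this step lies over the upper end of that span. A next step of this class computed alike: its barrier at M06-2X/def2-TZVP plus the class's median, give or take 0.9 kcal/mol, is what to expect at ωB97M-V/def2-TZVP: it held in eight of ten or more of these steps. Held against this step: the sum, 20.1 kcal/mol, lies 1.5 kcal/mol from the barrier at ωB97M-V/def2-TZVP, 21.6 kcal/mol: outside the allowance.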